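`C[C:1](=O)[OH:3].[H]/N=[CH:6]/N`

Notes for later, on one saddle point. The ring of four atoms at the transition state runs C1, C6, H6, O3, and all the bond changes of this step lie on its edges. In `C[C:1](=O)[OH:3]`, C1 is the carbonyl carbon and O3 is the hydroxyl oxygen bonded to it. In `[H]/N=[CH:6]/N`, C6 is the carbon between the two nitrogens, and it carries H6. Going around the ring: C1-C6 forms, C6-H6 breaks, O3-H6 forms, C1-O3 breaks. Two bonds form and two break in the same step, and the two sides of the reaction are `CC(=O)O` with `[H]/N=C/N` and `[H]/N=C(/N)C(C)=O` with `O`.

The saddle point and the minima on both sides were optimised at B3LYP-D3(BJ)/def2-SVP in gas phase. The other two levels, B3LYP/def2-SVP and M06-2X/def2-TZVP, are single points on those geometries. That leaves three questions for me. How high is the barrier at each level? What reaction energy does each level give? How far does each single-point barrier stand from the barrier at the level of the geometries?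

Energies are given in electronic energy at B3LYP-D3(BJ)/def2-SVP in the gas phase, unless something else is named, and a barrier is counted from the separated molecules. For the four-membered saddle point, the calculation starts with a barrier of 68.6 kcal/mol in electronic energy above the separated molecules at B3LYP-D3(BJ)/def2-SVP in the gas phase. The next level on my list keeps the same basis set name, and its single point gives a barrier of 73.9 kcal/mol in electronic energy above the separated molecules at B3LYP/def2-SVP//B3LYP-D3(BJ)/def2-SVP in the gas phase. The last level carries a new name in both of its halves, and there the computed value is a barrier of 75.5 kcal/mol in electronic energy above the separated molecules at M06-2X/def2-TZVP//B3LYP-D3(BJ)/def2-SVP in the gas phase.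

Now the balance between the two sides of the step, in the same order of levels. The level of the geometries gives a reaction energy in electronic energy between the separate, relaxed molecules of the two sides at B3LYP-D3(BJ)/def2-SVP in the gas phase that comes to 13.2 kcal/mol. Next on the list stands a reaction energy in electronic energy between the separate, relaxed molecules of the two sides at B3LYP/def2-SVP//B3LYP-D3(BJ)/def2-SVP in the gas phase that comes to 15.5 kcal/mol. The third entry is a reaction energy in electronic energy between the separate, relaxed molecules of the two sides at M06-2X/def2-TZVP//B3LYP-D3(BJ)/def2-SVP in the gas phase that comes to 10.4 kcal/mol.

Back to the saddle point for the shifts, again level by level. Set against B3LYP-D3(BJ)/def2-SVP, B3LYP/def2-SVP//B3LYP-D3(BJ)/def2-SVP raises the barrier, counted from the separated molecules, by 5.4 kcal/mol, both in electronic energy in the gas phase. For the last level on the list, set against B3LYP-D3(BJ)/def2-SVP, M06-2X/def2-TZVP//B3LYP-D3(BJ)/def2-SVP raises the barrier, counted from the separated molecules, by 6.9 kcal/mol, both in electronic energy in the gas phase.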